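Start at the reactant end of the path, with the two molecules as drawn: `c1csc([C:3]#[N+:8][O-:5])c1.C/[CH:1]=[CH:7]/[N+](=O)[O-]>>C[C@H:1]1[O:5][N:8]=[C:3](c2cccs2)[C@@H:7]1[N+](=O)[O-]`. As drawn, from left to right, this step is a 1,3-dipolar cycloaddition of a nitrile oxide to an alkene.

On the left stands `[O-:5][N+:8]#[C:3]c1cccs1`. A thiophene ring carries C3, C3 is triple-bonded to N8, and N8 carries O5; N8 has the formal plus charge and O5 the formal minus charge. Beside it stands `C/[CH:1]=[CH:7]/[N+](=O)[O-]`, where C1 and C7 share a double bond, C1 carries a methyl group and C7 carries a nitro group.

Now read across to the right-hand side, `C[C@H:1]1[O:5][N:8]=[C:3](c2cccs2)[C@@H:7]1[N+](=O)[O-]`. Two bonds form: C3-C7 and O5-C1. O5 ends up on the carbon with the methyl group, and C3 on the carbon with the nitro group. C7-C1 drops to a single bond, and C3-N8 is drawn as a double bond in the product. The new ring has five atoms: C1, O5, N8, C3 and C7. The thiophene ring stays on C3 as a substituent. As someone who has to make this ring, I want to know how high the climb is, where its top lies, and how the two new bonds progress.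

Two conventions apply to the numbers. Unless something else is named, barriers are counted from the complex of the two partners and given in electronic energy, in the gas phase, at B3LYP-D3(BJ)/def2-SVP. Also, by bond order is meant the Wiberg bond order in the IAO basis.

The atoms to watch are C3 and C7, and O5 and C1. In the calculation, the point at 1% of the stretch of the path in which the bonds change has an electronic energy at B3LYP-D3(BJ)/def2-SVP in the gas phase of 8.3 kcal/mol above the complex of the two partners, with 2.68 Å for C3-C7 (bond order 0.04), 2.46 Å for O5-C1 (0.07).

Where does the transition state lie? The transition state comes at 40% of the stretch of the path in which the bonds change. How high does it stand? The calculation gives a 16.0 kcal/mol barrier at B3LYP-D3(BJ)/def2-SVP in the gas phase, in electronic energy, above the complex of the two partners, and beside it stands a 16.9 kcal/mol barrier at ωB97M-V/def2-TZVP//B3LYP-D3(BJ)/def2-SVP in the gas phase, in electronic energy, above the complex of the two partners. How far have the two forming bonds come at that saddle point? Early or late is judged here by the bond orders: on average the two forming bonds have come 30% of their way at the transition state (early under 40%, late over 60%), which makes it early; the place on the way, in per cent of the stretch, is a second measure.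

The path runs in one stage. Do C3-C7 and O5-C1 change together or one after the other? Along the path O5-C1 and C3-C7 change together. At what point on the stretch does each bond reach the middle of its change? O5-C1 reaches half of its change at 53% of the stretch of the path in which the bonds change, and C3-C7 reaches half of its change at 57% of that stretch.

C3-C7 and O5-C1 are again the bonds to read. On the computed path, the point at 50% of the stretch of the path in which the bonds change has an electronic energy at B3LYP-D3(BJ)/def2-SVP in the gas phase of 14.8 kcal/mol above the complex of the two partners, with 2.14 Å for C3-C7 (bond order 0.39), 2.00 Å for O5-C1 (0.42). The point at 50% of that stretch is not the path's end: its energy stands 46.6 kcal/mol above the minimum at the product end of the path. The step comes out with a reaction energy of -31.8 kcal/mol at B3LYP-D3(BJ)/def2-SVP in the gas phase, in electronic energy, between the minima at the two ends of the path. B3LYP-D3(BJ)/def2-SVP puts this step's reaction energy too high: on the same geometries ωB97M-V/def2-TZVP gives -41.1 kcal/mol.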